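The question is how high the barrier of the step `c1ccc([NH2+:1][BH3-:5])cc1.COC[N:8]=[CH2:7]>>c1ccc([NH:1][BH2:5])cc1.COC[NH:8][CH3:7]` stands, how far the two breaking bonds have stretched at the transition state and where along the path that saddle point sits.

Seeing these structures, the forecaster pictured H5 leaving B5 for C7 as a hydride and H1 leaving N1 for N8 as a proton in one ring-shaped arrangement. As drawn, from left to right, this step is a transfer of two hydrogens from an amine borane to an imine. Partner A is `[BH3-:5][NH2+:1]c1ccccc1`, which bears N1, H5, H1 and B5, and partner B is `[CH2:7]=[N:8]COC`, which bears C7 and N8.

The drawing of partner A can be read atom by atom. N1 carries the phenyl ring, the boron atom B5, H1 and one further hydrogen, and it bears the positive formal charge. B5 carries H5 and two further hydrogens, and it bears the negative formal charge. In partner B, C7 is a methylene end joined by a double bond to N8, and N8 carries the methoxymethyl group. H1-N8 and H5-C7 form, H1-N1 and B5-H5 break, and C7-N8 drops to a single bond. The drawn products are `[BH2:5][NH:1]c1ccccc1` and `[CH3:7][NH:8]COC`. H5 ends on C7 and H1 ends on N8, while the phenyl ring stays on N1 and the methoxymethyl group stays on N8.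

The forecaster judged that the cost should lie chiefly in breaking B5-H5 and in organising the ring-shaped geometry. It reasoned that the phenyl group on N1 would pull electron density from the nitrogen and make H1 more acidic. It thought that the same pull would drain density from the borane and leave the hydride somewhat less willing to go. It mistakenly supposed that the methoxymethyl group would raise the basicity of N8 and welcome the proton, though that group's oxygen in fact withdraws electron density and makes N8 less basic. C7 should be easy for the hydride to approach as a terminal carbon. The forecaster concluded that these effects would roughly balance. The forecaster inferred one figure for the barrier from that balance.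

For the geometry, the forecaster expected hydride transfer to run slightly ahead of proton transfer. So B5-H5 was expected to lengthen and H1-N1 to stretch by less. The forecaster guessed one length for each of these two bonds. With both bonds partly broken and neither transfer complete, the forecaster concluded that the saddle point would be central.

Now to the height of the climb. Unless something else is named, barriers are counted from the complex of the two partners and given in electronic energy, in the gas phase, at ωB97M-V/def2-TZVP//B3LYP-D3(BJ)/def2-SVP. Keeping the structures of the saddle point and of the minima on both sides as B3LYP-D3(BJ)/def2-SVP gave them, the barrier in electronic energy above the complex of the two partners in the gas phase is 14.6 kcal/mol at B3LYP-D3(BJ)/def2-SVP, 17.5 kcal/mol at M06-2X/6-31G(d), 18.2 kcal/mol at ωB97X-D/6-311+G(d,p), 18.5 kcal/mol at ωB97X-D/def2-TZVP and 19.7 kcal/mol at ωB97M-V/def2-TZVP. The blind forecast of 24.0 kcal/mol for the barrier in electronic energy above the complex of the two partners at ωB97M-V/def2-TZVP//B3LYP-D3(BJ)/def2-SVP in the gas phase came out 4.3 kcal/mol too high.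

Beyond the saddle point, the step ends with a -31.9 kcal/mol reaction energy at ωB97M-V/def2-TZVP//B3LYP-D3(BJ)/def2-SVP in the gas phase, in electronic energy, between the minima at the two ends of the path. The path runs in one stage, and the saddle point has a single imaginary frequency of 1154i cm-1. That motion is shared out over four bonds. H1-N8 makes up 40% of the stretching of the four forming and breaking bonds in the imaginary mode, and H1-N1 makes up 37% of the stretching of the four forming and breaking bonds in the imaginary mode. H5-C7 makes up 15% of the stretching of the four forming and breaking bonds in the imaginary mode, and B5-H5 makes up 8% of the stretching of the four forming and breaking bonds in the imaginary mode.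

Next come the two bonds that break, beginning on nitrogen. The path opens with H1-N1 at 1.03 Å at the reactant end of the path, and the saddle point has H1-N1 at 1.21 Å at the transition state. The forecast of 1.20 Å for H1-N1 came out 0.01 Å too short, which counts as a hit.

Boron is the other site of breaking. Here the path opens with B5-H5 at 1.22 Å at the reactant end of the path, and the saddle point has B5-H5 at 1.35 Å at the transition state. The forecast of 1.40 Å for B5-H5 came out 0.05 Å too long, which counts as a hit.

On the receiving partner, the saddle point has H1-N8 at 1.36 Å and H5-C7 at 1.54 Å. The path closes these bonds with H1-N8 at 1.02 Å at the product end of the path and H5-C7 at 1.11 Å. Along the path H1-N8 and H5-C7 change together.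

Bond orders and charges come next. The charges are IAO charges and the bond orders are of Wiberg's kind, in the IAO basis, at B3LYP-D3(BJ)/def2-SVP. Across the pair that forms, the bond order of H1-N8 at the transition state, 0.38, is larger than that of H5-C7, 0.32. Across the pair that breaks, the bond order of H1-N1 at the transition state, 0.51, is smaller than that of B5-H5, 0.62. The saddle point also has a bond order of 1.49 for C7-N8 at the transition state and a bond order of 0.89 for B5-N1.

Charge passes between the partners as well. Partner A has given up 0.08 e of charge at the transition state, and partner B has taken up 0.08 e of charge at the transition state. The receiving nitrogen N8 carries -0.26 e on N8 at the reactant end of the path, and then -0.38 e on N8 at the transition state. The boron atom B5 carries -0.34 e on B5 at the reactant end of the path, and then -0.24 e on B5 at the transition state. For the frontier orbitals of the pair, the gap from the HOMO of partner A to the LUMO of partner B at B3LYP-D3(BJ)/def2-SVP, 6.5 eV, is larger than the gap from the HOMO of partner B to the LUMO of partner A at B3LYP-D3(BJ)/def2-SVP, 6.1 eV.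

The remaining question is the position of the saddle point on the path. H1-N8 stands at 37% of its change in bond order at the transition state, and H5-C7 stands at 34% of its change in bond order. H1-N1 stands at 38% of its change in bond order, and B5-H5 stands at 37% of its change in bond order. On average the four forming and breaking bonds stand at 37% of their change in bond order. At the transition state, H1-N8, H5-C7, H1-N1 and B5-H5 are about equally far along. The blind forecast that the transition state would be central does not hold: the saddle point is early.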